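The trifluoromethyl member: `C[C:8]#[N+:6][CH-:1][C:3](C(F)(F)F)=[C:4](C)[CH3:10]>>C/[CH:8]=[N:6]/[CH:1]=[C:3](/C(F)(F)F)[C:4](C)=[CH2:10]`

The phenoxy member: `C[C:8]#[N+:6][CH-:1][C:3](Oc1ccccc1)=[C:4](C)[CH3:10]>>C/[CH:8]=[N:6]/[CH:1]=[C:3](/Oc1ccccc1)[C:4](C)=[CH2:10]`

Each of the two reactions drawn here, read from left to right, is a [1,6] shift of hydrogen from a methyl group, cis to the dipole on the far carbon of the vinyl group, to the nitrile carbon of a C-vinyl nitrile ylide, giving a 2-azatriene.

Same in the trifluoromethyl member and the phenoxy member: a chain of six heavy atoms, C8, N6, C1, C3, C4, C10. Each reactant is a nitrile ylide with a methyl group on C8, a triple bond from C8 to N6, a formal plus charge on N6 and a formal minus charge on C1, which carries one hydrogen. C3 and C4 are joined by a double bond, and C4 carries two methyl groups. One of those methyl carbons is C10, and H10 is one of its three hydrogens.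

The bond work is also shared: H10-C8 forms and H10-C10 breaks, in the same step. C10-C4 rises to a double bond, C3-C1 rises to a double bond, and C4-C3 drops to a single bond. The triple bond at the nitrile end is drawn double on the product side.

One thing differs, the group on C3. The trifluoromethyl member has a carbon there bearing three fluorine atoms; the phenoxy member has an oxygen linking C3 to a phenyl ring. Note where that is: C3 belongs to neither the bond that forms nor the bond that breaks. It lies two bonds from C10 and three from C8, and the bond from C3 to the group is drawn single on both sides.

Each product is a neutral azatriene with the group still on C3, C8 carrying the former H10 and its methyl group, and C10 as a methylene end.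

Electronic energy and the gas phase apply to every barrier here; the zero of both barriers is the reactant at its lowest located minimum; two barriers that lie 1.0 kcal/mol or less apart count as too close to call; the geometries come from B3LYP-D3(BJ)/def2-SVP for both levels.

The trifluoromethyl member's barrier stands at 13.0 kcal/mol and the phenoxy member's at 16.7 kcal/mol at M06-2X/def2-TZVP; the trifluoromethyl member's is the lower by 3.7 kcal/mol.

At ωB97M-V/def2-TZVP the barrier is 12.1 kcal/mol for the trifluoromethyl member and 15.9 kcal/mol for the phenoxy member: the trifluoromethyl member has the lower barrier, by 3.8 kcal/mol.

The change from M06-2X/def2-TZVP to ωB97M-V/def2-TZVP moves the trifluoromethyl member's barrier by -0.9 kcal/mol and the phenoxy member's by -0.8 kcal/mol; the gap between the two, counted as the phenoxy member's barrier less the trifluoromethyl member's, changes from +3.7 kcal/mol to +3.8 kcal/mol, by 0.1 kcal/mol.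

With 162 pairs of 148 reactions of this class counted, a single barrier moves by a median of 0.9 kcal/mol, the gap of a pair by a median of 0.1 kcal/mol, signs left aside; eight of ten gaps stay within 0.3 kcal/mol; taken over the 58 pairs whose gap is called at M06-2X/def2-TZVP: the same order at ωB97M-V/def2-TZVP in 56, the other order in none, too close to call in 2; this pair is one of those counted.

With a further pair of the class in view, the gap at M06-2X/def2-TZVP carries over to ωB97M-V/def2-TZVP as it is, within 0.3 kcal/mol in eight cases of ten; a barrier by itself moves by 0.9 kcal/mol in the median, at least twice as far as a gap (0.1 kcal/mol); the 0.3 kcal/mol comes from the spread of the gaps' moves and says nothing of the error of either level.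

Worked on this pair: a move of 0.1 kcal/mol, within the allowance of 0.3 kcal/mol; and the order stands: the lower barrier is the trifluoromethyl member's at M06-2X/def2-TZVP and at ωB97M-V/def2-TZVP.

How often such an estimate holds was counted on some computed cases of the class; for further cases it may hold less often.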